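On seeing `C/[CH:6]=[C:8](/C)[CH:5]=[O:2]` and `C[C:8]1=[CH:5][O:2][CH:6]1C`, the forecaster thought of a ring closure in which the carbonyl oxygen reaches across to the far alkene carbon. The drawn structures show what has to happen. In the open chain, O2 is doubly bonded to C5, C5 is singly bonded to C8, and C8 is doubly bonded to C6. One methyl group stands on C6 and another on C8. In the product these four atoms make up a ring of four members. C6-O2 forms. C8-C6 drops to a single bond. C8-C5 rises to a double bond. C5-O2 drops to a single bond. The whole change, with labels, is `C/[CH:6]=[C:8](/C)[CH:5]=[O:2]>>C[CH:6]1[O:2][CH:5]=[C:8]1C`.

The forecaster reasoned that a small ring built from a conjugated chain should lie well above the open form in energy. It reasoned that a closure so costly should have a transition state resembling the product. The forming carbon-oxygen contact was therefore expected to be already rather short, though it should still be longer than a finished single bond. For the barrier, the forecaster argued that the climb would have to cover the energy cost of the ring, and that the intrinsic barrier of the reverse opening would come on top. The forecaster judged that second part to be moderate. The two methyl groups were expected to shift the barrier only slightly, and the forecaster thought they might bring it down by stabilising positive character growing on C6. The forecaster concluded that the barrier would be high and that the transition state would be late.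

Now the calculation. As to the course of the closure, the path has a single stage. The geometry of the saddle point has C6-O2 measuring 2.04 Å at the transition state, and the finished ring has C6-O2 measuring 1.48 Å at the product end of the path. For the electronic description, by bond order is meant the Wiberg bond order in the IAO basis, by charge the IAO charge, at B3LYP-D3(BJ)/def2-SVP. The calculation gives a C6-O2 bond order of 0.49 at the transition state, and C6-O2 has made 50% of its change in bond order. Along the carbon skeleton it gives a C8-C6 bond order of 1.24 and a C8-C5 bond order of 1.47, and for the former carbonyl a C5-O2 bond order of 1.39. The charges on the two atoms that join can be followed as well. The calculation gives C6 with a charge of -0.07 e at the reactant end of the path and O2 with a charge of -0.39 e. At the saddle point it gives C6 with a charge of 0.11 e at the transition state and O2 with a charge of -0.44 e.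

The energies come next, and energies are given in electronic energy at M06-2X/def2-TZVP//B3LYP-D3(BJ)/def2-SVP in the gas phase, unless something else is named, and a barrier is counted from the minimum at the reactant end of the path. For the ring against the open chain the calculation gives a reaction energy of 20.5 kcal/mol in electronic energy between the minima at the two ends of the path at M06-2X/def2-TZVP//B3LYP-D3(BJ)/def2-SVP in the gas phase. For the climb to the saddle point it gives a barrier of 56.5 kcal/mol in electronic energy above the minimum at the reactant end of the path at M06-2X/def2-TZVP//B3LYP-D3(BJ)/def2-SVP in the gas phase.

The verdicts can be taken item by item. On the length of the forming contact, the blind forecast of 1.98 Å for C6-O2 at the transition state came out 0.06 Å too short, which counts as a hit. On the place of the saddle point along the path, the blind forecast that the transition state would be late does not hold: the saddle point is central. On the height of the climb, the blind forecast of 43.0 kcal/mol for the barrier in electronic energy above the minimum at the reactant end of the path at M06-2X/def2-TZVP//B3LYP-D3(BJ)/def2-SVP in the gas phase came out 13.5 kcal/mol too low.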